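Student: Which number is "the barrier" for this ring closure, when one saddle point can be quoted in several ways?

Tutor: Let us begin with the drawing, and take the numbers afterwards: `CC(=O)N[C:7](COC/[CH:9]=[CH:4]/[CH:8]=[CH2:3])=[CH2:6]>>CC(=O)N[C@:7]12COC[C@@H:9]1[CH:4]=[CH:8][CH2:3][CH2:6]2`. On the left, C7 carries the acetamido nitrogen and a tether of carbon, oxygen and carbon that runs to C9. C6 is a bare methylene end, double-bonded to C7. C9 is double-bonded to C4, C4 is joined to C8, and C8 is double-bonded to the methylene end C3. Two bonds form, C3-C6 and C9-C7. C3-C8, C4-C9 and C6-C7 each drop to a single bond, and C8-C4 rises to a double bond. The product has a five-membered ring holding the oxygen, fused to a six-membered ring of carbons.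

As drawn, from left to right, this step is an intramolecular Diels-Alder reaction.

In the calculation the saddle point has the trans ring fusion.

The forecaster reasoned that no strong donor-acceptor match would pull the barrier down. It expected the tether to help by holding the ends close. The forecaster judged that the trans arrangement would add to the cost. It expected the acetamido group near the tether to add some more. The forecaster also expected two new sigma bonds to make the reaction strongly downhill. It expected the fused bicycle and the quaternary center to reduce that somewhat.

Now we need a convention for the number itself: the level is ωB97M-V/def2-TZVP//B3LYP-D3(BJ)/def2-SVP in the gas phase, the energies are given in electronic energy and a barrier is counted from the minimum at the reactant end of the path, unless something else is named. The calculation gives this step a barrier of 25.4 kcal/mol above the minimum at the reactant end of the path, in electronic energy at ωB97M-V/def2-TZVP//B3LYP-D3(BJ)/def2-SVP in the gas phase. The blind forecast of 25.0 kcal/mol for the barrier in electronic energy above the minimum at the reactant end of the path at ωB97M-V/def2-TZVP//B3LYP-D3(BJ)/def2-SVP in the gas phase came out 0.4 kcal/mol too low, which counts as a hit.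

Next, keep the structures and change the method. Level after level on the same structures (the saddle point and the minima on both sides, from B3LYP-D3(BJ)/def2-SVP), the barrier in electronic energy above the minimum at the reactant end of the path in the gas phase reads 20.8 kcal/mol at B3LYP-D3(BJ)/def2-SVP, 22.6 kcal/mol at M06-2X/6-31G(d), 27.0 kcal/mol at ωB97X-D/def2-TZVP and 25.4 kcal/mol at ωB97M-V/def2-TZVP. Set against the method that made the geometries, going from B3LYP-D3(BJ)/def2-SVP to M06-2X/6-31G(d)//B3LYP-D3(BJ)/def2-SVP, in electronic energy in the gas phase, raises the barrier, counted from the minimum at the reactant end of the path, by 1.8 kcal/mol. Likewise, going from B3LYP-D3(BJ)/def2-SVP to ωB97X-D/def2-TZVP//B3LYP-D3(BJ)/def2-SVP, in electronic energy in the gas phase, raises the barrier, counted from the minimum at the reactant end of the path, by 6.2 kcal/mol.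

That leaves the place where the step leads. The path ends with a reaction energy that comes to -28.5 kcal/mol between the minima at the two ends of the path, in electronic energy at B3LYP-D3(BJ)/def2-SVP in the gas phase. The same path has a reaction energy that comes to -34.4 kcal/mol between the minima at the two ends of the path, in electronic energy at ωB97M-V/def2-TZVP//B3LYP-D3(BJ)/def2-SVP in the gas phase. The blind forecast of -37.0 kcal/mol for the reaction energy in electronic energy between the minima at the two ends of the path at ωB97M-V/def2-TZVP//B3LYP-D3(BJ)/def2-SVP in the gas phase came out 2.6 kcal/mol too low.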